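`Fc1ccccc1[C:6]#[N+:3][S-:9].CO[C:1]#[CH:8]>>CO[c:1]1[c:6](-c2ccccc2F)[n:3][s:9][cH:8]1`

`Fc1ccccc1[C:6]#[N+:3][S-:9].FC(F)(F)[C:1]#[CH:8]>>Fc1ccccc1-[c:6]1[n:3][s:9][cH:8][c:1]1C(F)(F)F`

Each of the two reactions drawn here, read from left to right, is a 1,3-dipolar cycloaddition of a nitrile sulfide to an alkyne.

The single change between the two drawings stands on C1 of the alkyne: the methoxy member has a methoxy group there, bound through its oxygen, and the trifluoromethyl member has a trifluoromethyl group, bound through its carbon. The alkyne is methoxyethyne in the methoxy member and trifluoropropyne in the trifluoromethyl member. In each, C1 is triply bonded to C8, and C8 is a terminal carbon that carries one hydrogen.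

The other reactant is common to both members: `Fc1ccccc1[C:6]#[N+:3][S-:9]`. This nitrile sulfide has a linear chain of C6, N3 and S9, with a formal positive charge on N3 and a formal negative charge on S9. C6 carries a phenyl ring with a fluorine on the ring carbon next to the point of attachment.

In both members, two new bonds form: C6-C1 and S9-C8. No bond breaks in either drawing. C6-N3 and C1-C8, triple bonds in the reactants, stand as bonds of the new ring in the products. The changed group therefore sits directly on a reacting atom, C1, which is also an end of a new bond.

Each product is an isothiazole, a five-membered aromatic ring of three carbons, a nitrogen and a sulfur. Its ring atoms run C1, C6, N3, S9, C8. The fluorophenyl ring stays on C6, the hydrogen stays on C8, and C1 bears the methoxy group in `COc1csnc1-c1ccccc1F` and the trifluoromethyl group in `Fc1ccccc1-c1nscc1C(F)(F)F`.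

Each structure is the one optimised at B3LYP-D3(BJ)/def2-SVP, whatever the level of its energy; either member's barrier starts from the separated molecules; all barriers here are electronic energies in the gas phase; gaps of 1.0 kcal/mol or less are left uncalled.

At B3LYP/def2-SVP the calculation gives 15.2 kcal/mol for the methoxy member and 10.8 kcal/mol for the trifluoromethyl member, a gap of 4.4 kcal/mol with the trifluoromethyl member as the lower.

At B3LYP-D3(BJ)/def2-SVP one finds a barrier of 7.9 kcal/mol for the methoxy member and of 2.8 kcal/mol for the trifluoromethyl member; the trifluoromethyl member's is the lower by 5.1 kcal/mol.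

The barriers move by -7.3 kcal/mol for the methoxy member and by -8.0 kcal/mol for the trifluoromethyl member between B3LYP/def2-SVP and B3LYP-D3(BJ)/def2-SVP; taken as the trifluoromethyl member's barrier less the methoxy member's, the gap is -4.4 kcal/mol at B3LYP/def2-SVP and -5.1 kcal/mol at B3LYP-D3(BJ)/def2-SVP, a move of 0.7 kcal/mol.

With 312 pairs of 247 reactions of this class counted, a single barrier moves by a median of 7.7 kcal/mol, the gap of a pair by a median of 0.3 kcal/mol, signs left aside; eight of ten gaps keep within 0.8 kcal/mol; among the 111 pairs with a called gap at B3LYP/def2-SVP the order is the same at B3LYP-D3(BJ)/def2-SVP for 79, the other way round for 5 and too close to call for 27; the count holds this pair too.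

Turning to a further pair of the class, carry the gap over from B3LYP/def2-SVP to B3LYP-D3(BJ)/def2-SVP unchanged and allow 0.8 kcal/mol, which covers eight cases of ten; a barrier by itself moves by 7.7 kcal/mol in the median, at least twice as far as a gap (0.3 kcal/mol); these numbers leave aside how near either level comes to the truth.

Here the gap moves by 0.7 kcal/mol and so lies within the 0.8 kcal/mol that eight of ten keep; the trifluoromethyl member has the lower barrier at B3LYP/def2-SVP and at B3LYP-D3(BJ)/def2-SVP alike: the order holds.

How often such an estimate holds was counted on some computed cases of the class; for further cases it may hold less often.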